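On seeing the structures, the forecaster thought of a fragmentation in which a hydrogen shifts while a carbon-carbon bond splits. The drawn reaction is `C=C[CH:6](C)[NH:3][CH:4](O)[CH2:1]C>>C=C/[C:6](C)=[NH+:3]\[CH-:4]O.C[CH3:1]`. In the reactant `C=C[CH:6](C)[NH:3][CH:4](O)[CH2:1]C`, C6 bears H6, a methyl group and a vinyl group, and it is bonded to N3. N3 is bonded to C4, which bears a hydroxyl group and the ethyl group that begins at C1. On the product side stand two molecules, `C=C/[C:6](C)=[NH+:3]\[CH-:4]O` and `C[CH3:1]`. Between these pictures C1-H6 forms, C4-C1 breaks and C6-H6 breaks. The reacting atoms H6, C6, N3, C4 and C1 make up a ring of five atoms at the transition state.

The forecaster reasoned that a ring of five would force the hydrogen along a bent line. It reasoned that the departing hydrocarbon would gain nothing by being expelled. The forecaster pictured the other product as a species with separated charges, and it thought that the hydroxyl and vinyl groups would give only weak help. It argued that two sigma bonds would be given up for one new sigma bond and one pi bond, so the forecaster expected the products to lie high above the reactant. From that the forecaster inferred that the transition state should look like the products, with a high barrier to go with it. For the two bonds to H6, the forecaster expected the forming one to be the shorter and the breaking one to be the longer.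

Geometry comes before energy. At the saddle point the calculation gives lengths of 1.44 Å for C1-H6 and 2.44 Å for C4-C1 and 1.39 Å for C6-H6 at the transition state. For what the electrons are doing a convention is needed: bond orders are Wiberg bond orders in the IAO basis and charges are IAO charges, at B3LYP-D3(BJ)/def2-SVP on the data set's geometries. Around the moving hydrogen the calculation gives C1-H6 with a bond order of 0.47 at the transition state and C6-H6 with a bond order of 0.46. For the carbon-carbon bond it gives C4-C1 with a bond order of 0.30, and for the bond between the nitrogen and the hydroxyl-bearing carbon it gives C4-N3 with a bond order of 1.32. Expressed as shares of each bond's own change: C1-H6 has made 48% of its change in bond order, C6-H6 has made 50% of its change in bond order, and C4-C1 has made 69% of its change in bond order. As an average, the three forming and breaking bonds have made 56% of their change in bond order on average, and the calculation assigns a synchronicity of 0.88 at the transition state. The charges at the two carbon atoms of the splitting bond come out as a charge of -0.43 e on C1 at the transition state and a charge of 0.16 e on C4.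

For the energies a convention is again required: what follows is electronic energy at B3LYP-D3/TZVP in the gas phase wherever nothing else is named, with each barrier counted from the reactant as the data set optimised it on its own. The RGD1 data set reports no path followed from this saddle point at a DFT level; it assigned the saddle point to this reaction with a trained classifier; the energies, at B3LYP-D3/TZVP, are the set's own, and the bond orders and charges are ours, at B3LYP-D3(BJ)/def2-SVP on the set's geometries. The calculation gives a barrier of 78.3 kcal/mol in electronic energy at B3LYP-D3/TZVP in the gas phase (above the reactant as the data set optimised it on its own). For the balance of the two sides it gives a reaction energy of 42.3 kcal/mol in electronic energy at B3LYP-D3/TZVP in the gas phase (between the molecules of the two sides, each as the data set optimised it on its own). For the back reaction it gives a reverse barrier in electronic energy at B3LYP-D3/TZVP in the gas phase (above the separate products, each as the data set optimised it on its own) that comes to 36.0 kcal/mol.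

The verdicts can now be taken item by item. On the height of the barrier: the blind forecast of 68.0 kcal/mol for the barrier in electronic energy at B3LYP-D3/TZVP in the gas phase (above the reactant as the data set optimised it on its own) lies 10.3 kcal/mol under the calculated value. On the position of the transition state: the blind forecast that the transition state would be late does not hold: the transition state is central. On the forming bond to hydrogen: the blind forecast of 1.35 Å for C1-H6 at the transition state is 0.09 Å shorter than the calculated value and counts as a hit. On the breaking bond to hydrogen: the forecast of 1.48 Å for C6-H6 is 0.09 Å longer than the calculated value and counts as a hit.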